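I begin with what is drawn: `C1CC1[NH+:7](C1CC1)[BH3-:6].C[N:9]=[CH2:2]>>C1CC1[N:7](C1CC1)[BH2:6].C[NH:9][CH3:2]`. Two cyclopropyl rings sit on N7. N7 also carries H7 and is bonded to B6, and B6 carries H6. On the other molecule a methyl group sits on N9, and N9 is doubly bonded to C2, a methylene end. The step drawn here, read from left to right, is a transfer of two hydrogens from an amine borane to an imine. Partner A is `[BH3-:6][NH+:7](C1CC1)C1CC1`, which bears H6, B6, N7 and H7, and partner B is `[CH2:2]=[N:9]C`, which bears C2 and N9.

Now I count the changes. Two bonds form and two break. H7-N9 and H6-C2 form. H7-N7 and B6-H6 break. C2-N9 drops to a single bond. H6 ends on C2 and H7 ends on N9. N7 keeps B6 and its two rings. For the bookkeeping further on, the bond orders are of Wiberg's kind, in the IAO basis and the charges are IAO charges, at B3LYP-D3(BJ)/def2-SVP.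

Before any number, I take the forecaster's reasoning. The forecaster reasoned that B6-H6 was weak and strongly polarized. It expected the arrival of H6 at C2 to drive the process. The forecaster judged H7-N7 to be much stronger. It expected H7 to move late, once N9 had taken up charge from the arriving H6. B6-H6 should then be clearly stretched at the transition state, while H7-N9 should still be long. The forecaster concluded that B6-H6 would be further along than H7-N9. The forecaster argued that the cyclopropyl groups would make N7 a better donor to B6 in the product. It expected the barrier to come down somewhat for that reason.

Now I go to the saddle point. How long are the four bonds there? The optimised transition state has 1.38 Å for H7-N9 and 1.47 Å for H6-C2 and 1.23 Å for H7-N7 and 1.37 Å for B6-H6 at the transition state. The forecast of 1.50 Å for H7-N9 is 0.12 Å longer than the calculated value. The forecast of 1.40 Å for B6-H6 is 0.03 Å longer than the calculated value and counts as a hit.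

How far has each bond come? I take H7 now, the atom passing between the two nitrogens. Along the path H7-N7 and H7-N9 change together. In the calculation, H7-N9 stands at 35% of its change in bond order at the transition state, and H7-N7 stands at 35% of its change in bond order. I move to H6. Here H6-C2 stands at 40% of its change in bond order, and B6-H6 stands at 43% of its change in bond order. As for B6-H6 against H7-N9, the blind forecast that B6-H6 would be further along than H7-N9 at the transition state has the numbers leaning in its favour: they put B6-H6 ahead, though not by enough on every measure for a firm call.

I step back to the whole structure. On average the four forming and breaking bonds stand at 38% of their change in bond order at the transition state, and the transition state is early. Along the path the bonds change in one stage.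

Which partner gives electrons? Partner A has given up 0.13 e of charge at the transition state, and partner B has taken up 0.13 e of charge at the transition state.

Now I need energies. Energies are given in electronic energy at M06-2X/def2-TZVP//B3LYP-D3(BJ)/def2-SVP in the gas phase and a barrier is counted from the complex of the two partners, unless something else is named. What does it cost to bend each partner into shape? The electronic distortion energy of partner B at B3LYP-D3(BJ)/def2-SVP in the gas phase, 10.3 kcal/mol, is smaller than that of partner A, 26.7 kcal/mol. Bringing the bent partners into contact adds an electronic interaction energy of -32.0 kcal/mol between the two distorted partners at the transition state at B3LYP-D3(BJ)/def2-SVP in the gas phase.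

How high is the barrier? The calculation gives a 23.6 kcal/mol barrier at M06-2X/def2-TZVP//B3LYP-D3(BJ)/def2-SVP in the gas phase, in electronic energy, above the complex of the two partners. The blind forecast of 22.0 kcal/mol for the barrier in electronic energy above the complex of the two partners at M06-2X/def2-TZVP//B3LYP-D3(BJ)/def2-SVP in the gas phase lies 1.6 kcal/mol under the calculated value and counts as a hit.

Where does the step end? The path closes with a reaction energy of -24.2 kcal/mol at M06-2X/def2-TZVP//B3LYP-D3(BJ)/def2-SVP in the gas phase, in electronic energy, between the minima at the two ends of the path.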